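`FC(F)(F)c1ccc([C@@H:9]([O:3][CH:1]=[CH2:4])[CH:8]=[CH2:7])cc1`

What happens to this ether when it rearranges, bond by bond, and how high is the climb?

Let us begin with the drawing. C9 carries a hydrogen, an aryl ring that bears a trifluoromethyl group, the oxygen O3 and a vinyl group built from C8 and C7. On its other side O3 bears a second vinyl group, built from C1 and C4. Both C4 and C7 are methylene ends. The step as drawn is `FC(F)(F)c1ccc([C@@H:9]([O:3][CH:1]=[CH2:4])[CH:8]=[CH2:7])cc1>>FC(F)(F)c1ccc(/[CH:9]=[CH:8]/[CH2:7][CH2:4][CH:1]=[O:3])cc1`. As drawn, from left to right, this step is a Claisen-type [3,3]-sigmatropic rearrangement of an allyl vinyl or allyl aryl ether, sulfide or amine.

Reading the two sides against each other, C4-C7 forms and O3-C9 breaks. C1-O3 rises to a double bond, and C9-C8 rises to a double bond. C4-C1 drops to a single bond, and C8-C7 drops to a single bond.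

Here is what a forecaster reasoned from the structures. The forecaster expected the path to run in one stage over a single transition state. It reasoned that the aryl ring would stabilize a benzylic centre at C9, so O3-C9 should change before C4-C7. The forecaster expected a strongly exothermic step because a carbon-oxygen pi bond would replace a carbon-carbon pi bond, and it concluded that the transition state would be early. It thought that benzylic stabilization would put the barrier below that of the parent case.

Now to the calculation. What follows is electronic energy at B3LYP-D3(BJ)/def2-SVP in the gas phase, with each barrier counted from the minimum at the reactant end of the path, wherever nothing else is named. By bond order is meant the Wiberg bond order in the IAO basis, by charge the IAO charge. Watch C4-C7 and O3-C9 on the climb. Once 24% of the stretch of the path in which the bonds change lies behind, the electronic energy at B3LYP-D3(BJ)/def2-SVP in the gas phase has come to 19.0 kcal/mol above the minimum at the reactant end of the path; C4-C7 measures 2.65 Å (bond order 0.10), O3-C9 measures 1.71 Å (0.67).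

Where does the transition state lie? The transition state is reached at 41% of the stretch of the path in which the bonds change. As for the character of that point, the blind forecast that the transition state would be early does not hold: the two forming and breaking bonds have made 40% of their change in bond order at the transition state, on average: by that measure (under 40% early, over 60% late) it is central; where it lies on the way, in per cent of the stretch, is another measure. The reacting atoms form a ring of six atoms there, in a chair.

How high does that point stand? The calculation finds a 29.0 kcal/mol barrier above the minimum at the reactant end of the path, in electronic energy at ωB97M-V/def2-TZVP//B3LYP-D3(BJ)/def2-SVP in the gas phase. The path's own figure is a 22.7 kcal/mol barrier above the minimum at the reactant end of the path, in electronic energy at B3LYP-D3(BJ)/def2-SVP in the gas phase. The blind forecast of 25.0 kcal/mol for the barrier in electronic energy above the minimum at the reactant end of the path at B3LYP-D3(BJ)/def2-SVP in the gas phase lies 2.3 kcal/mol over the calculated value.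

Do C4-C7 and O3-C9 change together or one after the other? The blind forecast that O3-C9 would change before C4-C7 along the path holds: along the path C4-C7 lags behind O3-C9. In figures, O3-C9 reaches half of its change at 38% of the stretch of the path in which the bonds change, and C4-C7 reaches half of its change at 61% of that stretch. The blind forecast that the path would run in one stage holds: along the path the bonds change in one stage.

Then keep your eye on O3-C9 and C4-C7 once more. Once 75% of the stretch of the path in which the bonds change lies behind, the electronic energy at B3LYP-D3(BJ)/def2-SVP in the gas phase has come to 10.1 kcal/mol above the minimum at the reactant end of the path; C4-C7 measures 2.02 Å (bond order 0.69), O3-C9 measures 2.26 Å (0.10). The point at 75% of that stretch is not the path's end: its energy stands 31.5 kcal/mol above the minimum at the product end of the path. The step has a -21.4 kcal/mol reaction energy between the minima at the two ends of the path, in electronic energy at B3LYP-D3(BJ)/def2-SVP in the gas phase.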